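What can be read off before anything is computed? The step is drawn as `Fc1ccc([N:1]=[N+:5]=[N-:8])cc1.C[C:6]#[C:4]CO>>C[c:6]1[n:8][n:5][n:1](-c2ccc(F)cc2)[c:4]1CO`. N1 of the azide carries a benzene ring with a fluorine para to it, N5 is the central nitrogen, and N8 is the terminal one. Across the triple bond, C4 carries the hydroxymethyl group and C6 carries the methyl group. The step drawn here, read from left to right, is a 1,3-dipolar cycloaddition of an azide to an alkyne. N1-C4 and N8-C6 are the two bonds that form. The drawn product holds a five-membered ring of three nitrogens and two carbons.

What should these substituents do to the height of the climb? The forecaster reasoned that the fluorine would hardly change the frontier orbitals of the azide. The forecaster judged the methyl and hydroxymethyl groups essentially neutral, so it expected no acceleration from polarity. The forecaster concluded that the barrier would get no help from either partner. And the end of the path? The forecaster reasoned that two pi bonds would be traded for two strong carbon-nitrogen sigma bonds. It expected an aromatic ring to be gained on top of that, for the price of distorting azide and alkyne.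

What exactly is to be counted as a height? What follows is electronic energy at ωB97M-V/def2-TZVP on geometries from B3LYP-D3(BJ)/def2-SVP in the gas phase wherever nothing else is named, with each barrier counted from the complex of the two partners. How high, then, does the saddle point stand? The calculation finds a 25.7 kcal/mol barrier in electronic energy above the complex of the two partners at ωB97M-V/def2-TZVP//B3LYP-D3(BJ)/def2-SVP in the gas phase. The blind forecast of 26.0 kcal/mol for the barrier in electronic energy above the complex of the two partners at ωB97M-V/def2-TZVP//B3LYP-D3(BJ)/def2-SVP in the gas phase was 0.3 kcal/mol too high, which counts as a hit.

Does that height depend on the method, with the structures kept? Keeping the structures of the saddle point and of the minima on both sides as B3LYP-D3(BJ)/def2-SVP gave them, the barrier in electronic energy above the complex of the two partners in the gas phase is 22.1 kcal/mol at B3LYP-D3(BJ)/def2-SVP, 26.2 kcal/mol at M06-2X/6-311+G(d,p), 27.6 kcal/mol at ωB97X-D/def2-TZVP and 25.7 kcal/mol at ωB97M-V/def2-TZVP. How large is each step away from the method that supplied the geometries? In electronic energy in the gas phase, the change from B3LYP-D3(BJ)/def2-SVP to M06-2X/6-311+G(d,p)//B3LYP-D3(BJ)/def2-SVP raises the barrier, counted from the complex of the two partners, by 4.1 kcal/mol. Likewise, in electronic energy in the gas phase, the change from B3LYP-D3(BJ)/def2-SVP to ωB97X-D/def2-TZVP//B3LYP-D3(BJ)/def2-SVP raises the barrier, counted from the complex of the two partners, by 5.5 kcal/mol.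

Does a continuum around the reacting pair move the saddle point? Going from the gas phase to a conductor-like polarizable continuum model of acetonitrile at B3LYP-D3(BJ)/def2-SVP, in electronic energy, moves the barrier, counted from the complex of the two partners, by 0.8 kcal/mol, which counts as about the same. Going from the gas phase to the SMD (solvation model based on density) continuum model of acetonitrile at B3LYP-D3(BJ)/def2-SVP, in electronic energy, moves the barrier, counted from the complex of the two partners, by 0.7 kcal/mol, which counts as about the same. The same question goes to a second solvent. Going from the gas phase to a conductor-like polarizable continuum model of toluene at B3LYP-D3(BJ)/def2-SVP, in electronic energy, moves the barrier, counted from the complex of the two partners, by 0.4 kcal/mol, which counts as about the same. Going from the gas phase to the SMD (solvation model based on density) continuum model of toluene at B3LYP-D3(BJ)/def2-SVP, in electronic energy, moves the barrier, counted from the complex of the two partners, by 0.4 kcal/mol, which counts as about the same.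

What remains to be known is where the path arrives once the ring has closed. One answer is a reaction energy of -61.8 kcal/mol in electronic energy between the minima at the two ends of the path at B3LYP-D3(BJ)/def2-SVP in the gas phase. The other is a reaction energy of -65.7 kcal/mol in electronic energy between the minima at the two ends of the path at ωB97M-V/def2-TZVP//B3LYP-D3(BJ)/def2-SVP in the gas phase. The blind forecast of -59.0 kcal/mol for the reaction energy in electronic energy between the minima at the two ends of the path at ωB97M-V/def2-TZVP//B3LYP-D3(BJ)/def2-SVP in the gas phase was 6.7 kcal/mol too high.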